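`CC(=O)c1ccc([C:6]2=[C:10](Cl)[C:3](=[O:4])[C:8](=[O:5])[O:7]2)cc1>>CC(=O)c1ccc([C:6]([C:10](Cl)=[C:3]=[O:4])=[O:7])cc1.[C-:8]#[O+:5]`

`COc1ccccc1[C:6]1=[C:10](Cl)[C:3](=[O:4])[C:8](=[O:5])[O:7]1>>COc1ccccc1[C:6]([C:10](Cl)=[C:3]=[O:4])=[O:7].[C-:8]#[O+:5]`

The two reactions shown share their class: either one, taken from left to right as drawn, is a loss of carbon monoxide from a furan-2,3-dione to an alpha-oxoketene.

The core is the same in both: the left-hand side of the 4-acetylphenyl member and of the 2-methoxyphenyl member is one molecule built on a five-membered ring. The ring atoms, in order, are O7, C6, C10, C3 and C8, and C8 closes back onto O7. C6 and C10 share a double bond, C10 carries the chlorine, and C3 and C8 carry the doubly bonded oxygens O4 and O5. The right-hand side of each member is two molecules: an open-chain alpha-oxoketene and carbon monoxide. The carbon monoxide is C8 and O5. The chain runs from C6, now a ketone carbon bearing O7, through C10 to C3, which ends in O4.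

Two bonds are gone: O7-C8 and C8-C3. No two atoms that were apart on the left-hand side are joined on the right-hand side. O7-C6 rises to a double bond, C3-C10 rises to a double bond, C10-C6 drops to a single bond, and C8-O5 rises to a triple bond.

The one group changed is the aryl group on C6, and on both sides it sits directly on that atom, whose bonds change. In the 4-acetylphenyl member the acetyl group stands on the ring carbon opposite the one bonded to C6. In the 2-methoxyphenyl member the methoxy group stands on the ring carbon next to the one bonded to C6.

Lower means more negative or less positive, and a lower member is named only where the two differ by more than 1.0 kcal/mol; at neither level is a structure relaxed again: reactants and products stand as optimised at B3LYP-D3(BJ)/def2-SVP; gas phase and electronic energy are common to the four reaction energies; for both members the reaction energy is taken between the separate, relaxed molecules of the two sides, right-hand side less left-hand side.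

At B3LYP-D3(BJ)/def2-SVP, 28.8 kcal/mol is computed as the reaction energy of the 4-acetylphenyl member, 25.9 kcal/mol as that of the 2-methoxyphenyl member; the 2-methoxyphenyl member's reaction energy is the lower of the two, by 2.9 kcal/mol.

For the reaction energy at B3LYP-D3(BJ)/def2-TZVP the calculation returns 22.2 kcal/mol for the 4-acetylphenyl member and 20.6 kcal/mol for the 2-methoxyphenyl member; the 2-methoxyphenyl member's reaction energy is the lower of the two, by 1.6 kcal/mol.

Run the 2-methoxyphenyl member's reaction forwards and the 4-acetylphenyl member's backwards, on paper: the energy of that exchange is the 2-methoxyphenyl member's reaction energy less the 4-acetylphenyl member's.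

Putting B3LYP-D3(BJ)/def2-TZVP in place of B3LYP-D3(BJ)/def2-SVP shifts the 4-acetylphenyl member's reaction energy by -6.6 kcal/mol and the 2-methoxyphenyl member's by -5.3 kcal/mol; the difference between the two changes by 1.3 kcal/mol, from -2.9 kcal/mol to -1.6 kcal/mol.

In this class, where 391 pairs of 284 reactions are counted, this change of level shifts a reaction energy by 6.5 kcal/mol and the difference within a pair by 0.3 kcal/mol, median sizes; in eight pairs out of ten the difference changes by at most 0.7 kcal/mol; a lower member can be named at B3LYP-D3(BJ)/def2-SVP in 231 pairs: at B3LYP-D3(BJ)/def2-TZVP the same member is lower in 220, the other in none, and the call is too close in 11; this pair is one of the pairs counted for the class.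

In the case of one more pair from this class, estimate the difference at B3LYP-D3(BJ)/def2-TZVP by the one at B3LYP-D3(BJ)/def2-SVP; eight times out of ten the two lie within 0.7 kcal/mol; the lower member stays the lower in 220 of 231 pairs that can be ranked; for a single reaction energy the median shift is 6.5 kcal/mol: at least twice a difference's 0.3 kcal/mol; what is measured is the change of level, not the error of either level.

This pair: a change of 1.3 kcal/mol in the difference, outside the 0.7 kcal/mol that covers eight pairs in ten; and the 2-methoxyphenyl member keeps the lower reaction energy from B3LYP-D3(BJ)/def2-SVP to B3LYP-D3(BJ)/def2-TZVP.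

How often such an estimate holds was counted on some computed cases of the class; for further cases it may hold less often.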